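The ring of five reacting atoms at the transition state of `COC(=O)[C:9](C#N)=[N+:2]=[N-:7].FC(F)(F)[C:8]#[CH:3]>>COC(=O)[C@@:9]1(C#N)[N:2]=[N:7][CH:3]=[C:8]1C(F)(F)F` runs C9, N2, N7, C3, C8 and back to C9. Three of these atoms, the chain C9, N2, N7, come from the diazo compound. The other two, C8 and C3, come from the alkyne.

Which atom meets which? The ends of the diazo chain are C9 and N7, and the ends of the alkyne unit are C8 and C3. C9 bears the ester group and the cyano group. C8 bears the trifluoromethyl group, and C3 bears a hydrogen. As drawn, C9 joins C8 and N7 joins C3. The two carbons with the substituents become neighbours, and the terminal nitrogen ends up on the carbon with the hydrogen.

What happens to the bonds already present? Two bonds form in this step, C9-C8 and N7-C3. C9-N2 drops to a single bond, and C8-C3 drops to a double bond. N2-N7 is drawn as a double bond on both sides of the arrow.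

What becomes of the formal charges? The diazo compound is drawn with a plus charge on N2 and a minus charge on N7. The product is drawn with neither charge.

What does the product look like? As drawn, it is a five-membered ring of three carbons and two nitrogens. Its two double bonds are N2-N7 and C8-C3. C9 is the one ring atom outside them. It is joined to N2, C8, the ester group and the cyano group, four different neighbours, and it is drawn as a stereocentre.

Where do the substituents end up? The ester group and the cyano group stay on C9, and the trifluoromethyl group stays on C8. C3 keeps its hydrogen and now has N7 as a neighbour.

Energies are electronic, at B3LYP-D3(BJ)/def2-SVP; the barrier is counted from the complex of the two partners; each number in a solvent rests on single points at the gas-phase geometries and is set against the gas phase; 0.5 kcal/mol or less counts as about the same.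

The calculation finds a barrier of 20.2 kcal/mol in the gas phase.

With the conductor-like model, acetonitrile raises the barrier by 1.7 kcal/mol; toluene raises it by 1.0 kcal/mol.

With SMD, acetonitrile raises the barrier by 1.5 kcal/mol; toluene raises it by 0.8 kcal/mol.

Which of the two continuum models is used, the conductor-like one or SMD, moves the barrier by no more than 0.5 kcal/mol for either solvent.

Charges are IAO charges.

The labelled atoms are C9, N2 and N7 of the diazo compound and C8 and C3 of the alkyne; at them C9-C8 and N7-C3 form, C9-N2 drops to a single bond and C8-C3 drops to a double bond.

At the transition state the labelled atoms bear 0.18 e less charge, signs aside, than at the reactant end of the path.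

Of every 100 steps computed alike whose labelled atoms bear over 0.10 e less charge, signs aside, at the transition state, acetonitrile in the conductor-like model lowers the barrier in 31, leaves it about the same in 38 and raises it in 31: this step is one of the 31 with the higher barrier; in SMD acetonitrile raises this step's barrier.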